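Notes to self, drawing first, with the groups on and next to the reacting atoms in view: `O=[N+]([O-])c1ccc(S[C:8]([O:9][CH2:7][CH:5]=[CH2:3])=[S:1])cc1>>O=[N+]([O-])c1ccc(S[C:8](=[O:9])[S:1][CH2:3][CH:5]=[CH2:7])cc1`.

As drawn, from left to right, this step is a [3,3] rearrangement of an O-allylic thiono compound to the S-allylic thiolo compound, drawn as one step.

On the left, C8 is the centre of a dithiocarbonate. It carries S1 by a double bond, O9 by a single bond, and a further sulfur by a single bond. That further sulfur ties C8 to a benzene ring with a nitro group para to the sulfur. O9 carries an allyl chain: C7 is a methylene carbon bonded to O9, C5 bears one hydrogen, and C3 is the terminal methylene carbon, double-bonded to C5.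

On the right sits an isomer, also a dithiocarbonate. C8 now carries O9 by a double bond and S1 by a single bond, with the aryl sulfur as its third neighbour. The allyl chain hangs on S1, and it is attached through the other end: C3 is the methylene carbon bonded to S1, C5 bears one hydrogen, and C7 is the terminal methylene carbon, double-bonded to C5.

Read along the left-hand molecule, S1, C8, O9, C7, C5 and C3 are six atoms in a row, and the new bond joins the two ends of that row. S1-C3 is the new bond on the product side. O9-C7 is gone. C8-O9 rises to a double bond, and S1-C8 drops to a single bond. In the chain, C7-C5 rises to a double bond, and C5-C3 drops to a single bond.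

All energies are electronic energies in the gas phase; each reaction energy is taken between the reactant and the product, each at its lowest located minimum; both levels are run on one set of geometries, from B3LYP-D3(BJ)/def2-SVP.

From M06-2X/def2-TZVP to ωB97M-V/def2-TZVP this step's reaction energy goes from -13.9 kcal/mol to -14.9 kcal/mol; the shift is -1.0 kcal/mol.

In this class, with 344 steps counted, the median shift is -1.4 kcal/mol and eight of ten fall between -1.8 kcal/mol and -1.1 kcal/mol; among those counted, this step lies over that span.

For a further step in this class, the estimate of the reaction energy at ωB97M-V/def2-TZVP is the value at M06-2X/def2-TZVP less 1.4 kcal/mol, allowing 0.4 kcal/mol (how far the span above reaches from its median); the margin is on the shift between the two levels alone, not on how accurate either level is.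

For this step the rule yields -13.9 kcal/mol less 1.4 kcal/mol, that is -15.3 kcal/mol, against -14.9 kcal/mol at ωB97M-V/def2-TZVP; 0.4 kcal/mol apart, inside the margin; since the margin is the span's longer side, a step beyond the end nearer the median can still lie inside it.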